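The groups on and next to the reacting atoms can be read off the reaction as drawn: `Br[c:3]1[cH:9][cH:5]o[cH:8]1.CC1(C)CC(C)(C)[C:7]1=[S:2]>>CC1(C)CC(C)(C)[C:7]12[C@H:5]1O[C@H:8]([C:3](Br)=[CH:9]1)[S:2]2`. The step drawn here, read from left to right, is a hetero-Diels-Alder reaction of a diene with a thiocarbonyl compound.

On the left stands the diene, the furan `Br[c:3]1[cH:9][cH:5]o[cH:8]1`, beside the thiocarbonyl compound `CC1(C)CC(C)(C)[C:7]1=[S:2]`. The diene termini, C5 and C8, are the two ring carbons bonded to the furan oxygen, and each carries one hydrogen. Bromine sits on C3, the neighbour of C8, while C9, the neighbour of C5, carries a hydrogen. In the partner, the reacting atoms are C7 and S2, joined by a double bond. The carbon skeleton of this partner is a four-membered ring. Both ring neighbours of C7 carry two methyl groups, and a methylene group completes the ring.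

On the right stands a single tricyclic molecule, `CC1(C)CC(C)(C)[C:7]12[S:2][C@@H:8]1O[C@H:5]2[CH:9]=[C:3]1Br`. Two bonds form, C5-C7 and C8-S2, and no bond is lost outright. C7-S2 drops to a single bond. In the former furan ring, C5-C9 and C3-C8 each drop to a single bond, and C9-C3 rises to a double bond. In the product, C5 bears the oxygen, a hydrogen, C9 and C7, and C8 bears the oxygen, a hydrogen, C3 and S2; both are drawn as stereocentres. C7 is a spiro centre, shared between the partner's carbon ring and the new ring through S2, C8, C3, C9 and C5.

The geometries come from B3LYP-D3(BJ)/def2-SVP and stay the same at both levels; each reaction energy is taken between the separate, relaxed molecules of the two sides; all energies are electronic energies in the gas phase. This step's reaction energy is -5.8 kcal/mol at B3LYP-D3(BJ)/def2-SVP and -9.5 kcal/mol at ωB97M-V/def2-TZVP; that is a shift of -3.7 kcal/mol. In this class, with 160 steps counted, the median shift is -3.8 kcal/mol, with eight of ten between -5.9 kcal/mol and -1.6 kcal/mol; among those counted, this step lies inside that span. For a further step in this class, the class's rule gives that step's reaction energy at ωB97M-V/def2-TZVP as the one at B3LYP-D3(BJ)/def2-SVP less 3.8 kcal/mol, with a margin of 2.2 kcal/mol, as far as that span reaches from the median; the margin is on the shift between the two levels alone, not on how accurate either level is; the margin, 2.2 kcal/mol, is more than half of the median's 3.8 kcal/mol: the rule tells which way the reaction energy shifts rather than by how much. This step by the rule: -5.8 kcal/mol less 3.8 kcal/mol comes to -9.6 kcal/mol, against -9.5 kcal/mol at ωB97M-V/def2-TZVP, 0.1 kcal/mol away, inside the margin; taken over unchanged, the value at B3LYP-D3(BJ)/def2-SVP would lie 3.7 kcal/mol from the one at ωB97M-V/def2-TZVP.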